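A forecaster looking at this case had the structures, the bonds that change, the level of theory, the medium and the question put to it, and it had no number of the calculation at all: no energy, no length, no bond order. The step as drawn is `Clc1ccc([C:10]([CH:8]=[C:4]=[O:3])=[O:9])cc1.C[C:7]#[CH:6]>>C[c:7]1[c:4](=[O:3])[cH:8][c:10](-c2ccc(Cl)cc2)[o:9][cH:6]1`. As drawn, from left to right, this step is a [4+2] cycloaddition of an alpha-oxoketene with an alkyne to a 4H-pyran-4-one. Partner A is `[O:3]=[C:4]=[CH:8][C:10](=[O:9])c1ccc(Cl)cc1`, which bears O3, C4, C8, O9 and C10, and partner B is `[CH:6]#[C:7]C`, which bears C6 and C7.

Reading the drawing atom by atom, in partner A the ketone carbon C10 carries the chlorophenyl ring and the oxygen O9, and C8 links it to the ketene carbon C4, which holds O3. The atoms O9, C10, C8 and C4 make up a chain of four. Partner B carries its methyl group on C7, and C6 bears the terminal hydrogen. Two bonds form, O9-C6 and C4-C7. The product, as drawn, holds a six-membered ring. That ring runs through O9, C10, C8, C4, C7 and C6, with O3 outside it as a carbonyl oxygen on C4 and the methyl group on C7.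

The forecaster reasoned that the ketene carbon C4 would be strongly electrophilic and that the conjugated aryl ketone would make it still poorer in electrons. It expected the carbon-carbon bond to the alkyne to lead, with the methyl group on C7 feeding electron density into the new bond. The forecaster judged O9 a weak nucleophile that had to reach a terminal alkyne carbon, and it expected that bond to lag. The forecaster pictured an asynchronous transition state with C4-C7 already fairly short and O9-C6 clearly longer. The forecaster reasoned that partner B was an unactivated linear partner with no polarising substituent, and it thought alkynes poorer partners than alkenes because in-plane distortion would cost energy. The forecaster also mistook partner A for a fairly stable conjugated species, though such alpha-oxoketenes are highly reactive and short-lived despite their conjugation, and it inferred a figure for the barrier from these points. The forecaster expected a strongly exothermic reaction to pull the transition state toward the reactant side. It reasoned that the progress of the carbon-carbon bond would still make the transition state central.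

The calculation locates a saddle point with a single imaginary frequency of 423i cm-1, and the path has a single stage. How far apart do the reacting atoms stand at that point? The optimised structure has C4-C7 at 2.09 Å at the transition state. The forecast of 2.12 Å for C4-C7 came out 0.03 Å too long, which counts as a hit. The other new bond appears with O9-C6 at 2.19 Å. The forecast of 2.40 Å for O9-C6 came out 0.21 Å too long. In the finished ring the path ends with C4-C7 at 1.48 Å at the product end of the path and O9-C6 at 1.35 Å. The motion across the saddle point can be divided between the two new bonds as well. Of the stretching of the two forming bonds in the imaginary mode, C4-C7 makes up 75%.

For how far the bonds have come, by bond order is meant the Wiberg bond order in the IAO basis, by charge the IAO charge, at B3LYP-D3(BJ)/def2-SVP. The saddle point carries a bond order of 0.33 for C4-C7 at the transition state and a bond order of 0.20 for O9-C6. Within the chain of partner A the structure has a bond order of 1.22 for C10-C8, a bond order of 1.57 for O9-C10 and a bond order of 1.44 for C8-C4. The two remaining multiple bonds appear with a bond order of 2.45 for C6-C7 and a bond order of 1.93 for O3-C4. C4-C7 has made 32% of its change in bond order, and O9-C6 has made 17% of its change in bond order. On average the two forming bonds stand at 25% of their change in bond order. The blind forecast that the transition state would be central does not hold: the saddle point is early.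

What remains is the question of energy, and unless something else is named, an energy here is an electronic energy at ωB97M-V/def2-TZVP on geometries from B3LYP-D3(BJ)/def2-SVP in the gas phase, and a barrier is counted from the separated molecules. The whole step comes to a reaction energy of -55.3 kcal/mol in electronic energy between the separate, relaxed molecules of the two sides at ωB97M-V/def2-TZVP//B3LYP-D3(BJ)/def2-SVP in the gas phase. Among the frontier orbitals of the separate partners stand the HOMO of partner B at -7.3 eV at B3LYP-D3(BJ)/def2-SVP and the LUMO of partner A at -2.0 eV at B3LYP-D3(BJ)/def2-SVP. The gap from the HOMO of partner B to the LUMO of partner A at B3LYP-D3(BJ)/def2-SVP, 5.3 eV, is smaller than the gap from the HOMO of partner A to the LUMO of partner B at B3LYP-D3(BJ)/def2-SVP, 8.4 eV. Reaching the saddle point asks distortion of each partner, and the electronic distortion energy of partner B at B3LYP-D3(BJ)/def2-SVP in the gas phase, 11.5 kcal/mol, is smaller than that of partner A, 18.4 kcal/mol. Between the partners so shaped the calculation arrives at an electronic interaction energy of -13.6 kcal/mol between the two distorted partners at the transition state at B3LYP-D3(BJ)/def2-SVP in the gas phase. The 18.4 kcal/mol of electronic energy to distort partner A, the 11.5 kcal/mol of electronic energy to distort partner B and the electronic interaction energy of -13.6 kcal/mol between them add up to the barrier of 16.3 kcal/mol in electronic energy above the separated molecules at B3LYP-D3(BJ)/def2-SVP in the gas phase. For the barrier itself the calculation yields a 24.5 kcal/mol barrier in electronic energy above the separated molecules at ωB97M-V/def2-TZVP//B3LYP-D3(BJ)/def2-SVP in the gas phase. The blind forecast of 27.0 kcal/mol for the barrier in electronic energy above the separated molecules at ωB97M-V/def2-TZVP//B3LYP-D3(BJ)/def2-SVP in the gas phase came out 2.5 kcal/mol too high.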